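`C[C:4]#[C:5]C.C1COC([S:8][OH:1])O1>>C/[CH:4]=[C:5](\C)[S@:8](C1OCCO1)=[O:1]`

`C[C:4]#[C:5]C.Fc1c(F)c(F)c([S:8][OH:1])c(F)c1F>>C/[CH:4]=[C:5](\C)[S@:8](c1c(F)c(F)c(F)c(F)c1F)=[O:1]`

The two reactions drawn here belong to one class: read from left to right, each is a syn addition of a sulfenic acid to an alkyne over five centres, giving the vinyl sulfoxide.

In both reactions the alkyne partner is one and the same: a chain of four carbons with the triple bond C4-C5 in the middle and a methyl group on each of C4 and C5. The other partner in both is a sulfenic acid, in which sulfur S8 carries a hydroxyl group made up of O1 and H1, plus one further group. Two bonds form, C4-H1 and C5-S8, and O1-H1 breaks. C4-C5 is drawn triple in the alkyne and double in the product. S8 and O1 stay joined, with a single bond drawn between them in the acid and a double bond in the product.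

One group is changed from one reaction to the other, and it sits directly on S8, an atom that gains a bond to C5. In the 1,3-dioxolan-2-yl member, S8 is bonded to the ring carbon that lies between two ring oxygens. That saturated ring has five atoms, three carbons and two oxygens. In the pentafluorophenyl member, S8 is bonded directly to a benzene ring. Each of the other five ring carbons carries a fluorine. No bond within either group forms or breaks.

Each product is a vinyl sulfoxide: S8 carries O1, its group and C5, which also keeps its methyl group, while C4 carries the former H1 and the second methyl group.

Two barriers that lie 1.0 kcal/mol or less apart count as too close to call; each structure is the one optimised at B3LYP-D3(BJ)/def2-SVP, whatever the level of its energy; electronic energy and the gas phase apply to every barrier here; both members' barriers are counted from the separated molecules.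

The 1,3-dioxolan-2-yl member comes to a barrier of 11.6 kcal/mol at B3LYP-D3(BJ)/def2-SVP, the pentafluorophenyl member to one of 12.9 kcal/mol; the gap is 1.3 kcal/mol, and the lower barrier is the 1,3-dioxolan-2-yl member's.

At B3LYP-D3(BJ)/def2-TZVP, the 1,3-dioxolan-2-yl member has a barrier of 13.5 kcal/mol and the pentafluorophenyl member one of 14.4 kcal/mol; with 0.9 kcal/mol between the two, the barriers are too close to call.

The change from B3LYP-D3(BJ)/def2-SVP to B3LYP-D3(BJ)/def2-TZVP moves the 1,3-dioxolan-2-yl member's barrier by +1.9 kcal/mol and the pentafluorophenyl member's by +1.5 kcal/mol: the gap (the pentafluorophenyl member's barrier less the 1,3-dioxolan-2-yl member's) goes from +1.3 kcal/mol to +0.9 kcal/mol and so moves by 0.4 kcal/mol.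

With 212 pairs of 169 reactions of this class counted, 1.8 kcal/mol is the median size of a barrier's move and 0.3 kcal/mol that of a gap's; eight of ten gaps move by 0.6 kcal/mol or less; counted over the 99 pairs whose gap is called at B3LYP-D3(BJ)/def2-SVP: the same order at B3LYP-D3(BJ)/def2-TZVP in 86, the other order in none, too close to call in 13; this pair is among those counted.

Turning to a further pair of the class, the gap at B3LYP-D3(BJ)/def2-TZVP is estimated as the gap at B3LYP-D3(BJ)/def2-SVP, plus or minus 0.6 kcal/mol in eight cases of ten; the barriers themselves move at least twice as far: 1.8 kcal/mol in the median against 0.3 kcal/mol; these numbers leave aside how near either level comes to the truth.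

For this pair the gap's move is 0.4 kcal/mol: within the 0.6 kcal/mol that covers eight cases of ten; the 1,3-dioxolan-2-yl member has the lower barrier at B3LYP-D3(BJ)/def2-SVP; at B3LYP-D3(BJ)/def2-TZVP the two are too close to call.

How often such an estimate holds was counted on some computed cases of the class; for further cases it may hold less often.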